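`COC(=O)O[C:5]1=[CH:2][C@H:9](c2ccccc2)[S:3](=O)(=O)[CH2:7]1>>COC(=O)O[C:5](/[CH:2]=[CH:9]/c1ccccc1)=[CH2:7].O=[S:3]=O`

`CO[C:5]1=[CH:2][C@H:9](c2ccccc2)[S:3](=O)(=O)[CH2:7]1>>CO[C:5](/[CH:2]=[CH:9]/c1ccccc1)=[CH2:7].O=[S:3]=O`

Each of the two reactions drawn here, read from left to right, is a cheletropic loss of sulfur dioxide from a 3-sulfolene to a diene.

Both reactions start from the same five-membered ring, built from one sulfur and four carbon atoms. In the methoxycarbonyloxy member and the methoxy member alike, S3 carries two oxygens and is bonded to C7, a methylene carbon, and to C9, a stereocentre bearing one hydrogen and a phenyl group. C2 and C5 complete the ring and are joined by its one double bond, with C2 bonded to C9 and C5 bonded to C7. Two bonds break in each reaction: C9-S3 and C7-S3. Sulfur leaves the ring with both its oxygens as sulfur dioxide, a product common to the two members. In the carbon chain that remains, C2-C5 drops to a single bond, while C9-C2 and C5-C7 each rise to a double bond. The organic product is an open diene, with C7 as its terminal methylene, C9 bearing the phenyl group, and the C2-C9 double bond drawn trans. The one change between the members is the group on C5, bound through an oxygen atom. In the methoxy member that oxygen bears a methyl group; in the methoxycarbonyloxy member it bears a carbonyl carbon that carries a methoxy group. C5 itself neither forms nor breaks a bond. It stands next to C7, an atom that gives up its bond to S3, and C2 lies between it and C9.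

The level and the medium stay the same throughout: B3LYP-D3(BJ)/def2-SVP, in the gas phase; either member's barrier starts from the reactant at its lowest located minimum; the geometries come from B3LYP-D3(BJ)/def2-SVP for both kinds of energy, the harmonic frequencies from the same level; no lower barrier is named where the two lie within 1.0 kcal/mol; zero-point-corrected means that the zero-point energy of the harmonic vibrations is added to the electronic energy. The barriers in electronic energy are 15.5 kcal/mol for the methoxycarbonyloxy member and 17.0 kcal/mol for the methoxy member, a gap of 1.5 kcal/mol with the methoxycarbonyloxy member as the lower. The methoxycarbonyloxy member comes to a barrier of 13.6 kcal/mol in the zero-point-corrected energy, the methoxy member to one of 15.2 kcal/mol; between the two lies a gap of 1.6 kcal/mol, the methoxycarbonyloxy member being the lower. From electronic energy to the zero-point-corrected energy the methoxycarbonyloxy member's barrier moves by -1.9 kcal/mol and the methoxy member's by -1.8 kcal/mol; with its sign, as the methoxy member's barrier less the methoxycarbonyloxy member's, the gap reads +1.5 kcal/mol and then +1.6 kcal/mol: a move of 0.1 kcal/mol. Across 397 counted pairs of 293 reactions in this class, 1.9 kcal/mol is the median size of a barrier's move and 0.2 kcal/mol that of a gap's; eight of ten gaps move by 0.3 kcal/mol or less; where the gap is called in electronic energy, in 225 pairs, the order holds in the zero-point-corrected energy in 211, turns in none and is too close to call in 14; the count takes in this pair too. For a further pair of this class, carry the gap over from electronic energy to the zero-point-corrected energy unchanged and allow 0.3 kcal/mol, which covers eight cases of ten; a barrier by itself moves by 1.9 kcal/mol in the median, at least twice as far as a gap (0.2 kcal/mol); these numbers leave aside how near the harmonic treatment comes to the truth. The gap of this pair moves by 0.1 kcal/mol, which lies within the 0.3 kcal/mol that covers eight cases of ten; the order of the two holds, with the methoxycarbonyloxy member the lower in electronic energy as in the zero-point-corrected energy.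

How often such an estimate holds was counted on some computed cases of the class; for further cases it may hold less often.

Outside that comparison, on the same geometries, the more reliable ωB97M-V/def2-TZVP gives electronic barriers of 29.2 kcal/mol for the methoxycarbonyloxy member and 29.9 kcal/mol for the methoxy member.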